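The four-membered ring of `CO[C@H:3]1[CH2:6][C:1](c2ccccc2)=[N:4]1` carries its two substituents on C3 and C1: C3 bears a methoxy group and one hydrogen, and C1 bears a phenyl group. C3 is a stereocentre, drawn with one defined configuration. C6 is a methylene carbon that links C3 to C1 on one side of the ring. N4 links the same two carbons on the other side, joined to C1 by the ring's one double bond and to C3 by a single bond. N4 bears no substituent, and its only neighbours are these two ring carbons. The reaction as drawn is `CO[C@H:3]1[CH2:6][C:1](c2ccccc2)=[N:4]1>>CO/[CH:3]=[N:4]\[C:1](c1ccccc1)=[CH2:6]`. The step drawn here, read from left to right, is a four-electron ring opening of a 1-azetine.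

Four bonds of the ring change, and all of them lie among the atoms C1, C3, N4 and C6. C6-C3 breaks, the single bond between the methylene carbon and the carbon that bears the methoxy group. C6-C1 rises to a double bond. N4-C3 rises to a double bond. C1-N4 drops to a single bond. The new molecule, `CO/[CH:3]=[N:4]\[C:1](c1ccccc1)=[CH2:6]`, is an open chain with two double bonds, one on each side of N4. C3 now bears the methoxy group and one hydrogen in a double bond to N4, and its stereocentre is gone. C1 keeps the phenyl group, and C6 is now a terminal methylene end. As drawn, the methoxy group and C1 lie on the same side of the N4-C3 double bond.

The geometries come from B3LYP-D3(BJ)/def2-SVP; the barriers, electronic energies in the gas phase, count from the reactant at its lowest located minimum. The barrier of this step: 34.5 kcal/mol at B3LYP-D3(BJ)/def2-SVP; 38.7 kcal/mol at ωB97M-V/def2-TZVP; the move, +4.2 kcal/mol. Over 328 steps of the class, computed alike, that change has a median of +3.7 kcal/mol; its middle eight tenths run from +2.7 kcal/mol to +5.3 kcal/mol: this step lies inside that span. For a next step of this class computed alike: add the class's median to the barrier at B3LYP-D3(BJ)/def2-SVP and allow for 1.6 kcal/mol: so near the sum came to the barrier at ωB97M-V/def2-TZVP in eight of ten or more of these steps. This step's own sum, 38.2 kcal/mol, misses its barrier at ωB97M-V/def2-TZVP by 0.5 kcal/mol: within the allowance.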